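A forecaster working from the drawn structures alone can read the connectivity and the list of bonds that change, but has no energy, length or bond order from any calculation. The reaction as drawn is `C[O:4][CH:3](C)[CH:6](N)[CH2:5]C>>C[O:4][CH:6](N)[CH:3](C)[CH2:5]C`. In the reactant, C3 carries a methyl group and the methoxy oxygen O4. Its neighbour C6 carries the amino group and an ethyl group attached through C5. In the product, O4 is bonded to C6 beside the amino group, and C5 is bonded to C3 beside the methyl group. Two bonds form, C3-C5 and C6-O4, and two break, C6-C5 and C3-O4. C3 and C6 stay bonded to each other while the oxygen and the ethyl carbon trade places across that link. The reacting atoms form a ring of four atoms at the transition state.

The forecaster reasoned that all four changes would run in one concerted motion. It argued that overlap would be poor in that motion, and that this should push the barrier up. The amino group on C6 was expected to help. Positive charge should build on C6 as O4 came near, and nitrogen should stabilize it. The forecaster judged the product to be more stable than the reactant, and that should lower the barrier somewhat. The forecaster reasoned that the migrating carbon C5 would bridge poorly for want of a lone pair. The forecaster concluded that these effects would balance at a single figure for the barrier.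

The forecaster reasoned that alkyl bridging would leave C3-C5 long at the transition state. It reasoned that C6-O4 would be the shorter of the two new contacts, since the oxygen lone pair and the nitrogen-stabilized carbon should help. The forecaster judged breaking and forming to be closely matched, and it concluded that the transition state should lie central.

The calculation now takes these questions one at a time. What follows is electronic energy at M06-2X/def2-TZVP on geometries from B3LYP-D3(BJ)/def2-SVP in the gas phase wherever nothing else is named, with each barrier counted from the minimum at the reactant end of the path. How high does this exchange climb? The calculation gives a barrier in electronic energy above the minimum at the reactant end of the path at M06-2X/def2-TZVP//B3LYP-D3(BJ)/def2-SVP in the gas phase that comes to 96.5 kcal/mol. The blind forecast of 60.0 kcal/mol for the barrier in electronic energy above the minimum at the reactant end of the path at M06-2X/def2-TZVP//B3LYP-D3(BJ)/def2-SVP in the gas phase was 36.5 kcal/mol too low.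

The geometry comes next, beginning with the two bonds that form. Measured against C3-C5 at 1.54 Å at the product end of the path, the new carbon-carbon bond comes out as C3-C5 at 2.11 Å at the transition state. The forecast of 2.15 Å for C3-C5 was 0.04 Å too long, which counts as a hit. Two values frame the new carbon-oxygen bond: C6-O4 at 1.43 Å at the product end of the path and C6-O4 at 2.35 Å at the transition state. The forecast of 2.02 Å for C6-O4 was 0.33 Å too short.

The bonds that break begin as C6-C5 at 1.53 Å at the reactant end of the path and C3-O4 at 1.43 Å. Next come C6-C5 at 2.23 Å at the transition state and C3-O4 at 2.07 Å.

Bond orders are Wiberg bond orders in the IAO basis and charges are IAO charges, at B3LYP-D3(BJ)/def2-SVP. For the migrating oxygen, the optimised structures have a charge of -0.40 e on O4 at the reactant end of the path and a charge of -0.66 e on O4 at the transition state. For the migrating carbon, they have a charge of -0.23 e on C5 at the reactant end of the path and a charge of -0.32 e on C5 at the transition state.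

How far has each bond changed at the saddle point? The bonds that form carry a bond order of 0.39 for C3-C5 and a bond order of 0.10 for C6-O4. The bonds that break keep a bond order of 0.29 for C6-C5 and a bond order of 0.27 for C3-O4. C3-C5 stands at 39% of its change in bond order, and C6-O4 stands at 9% of its change in bond order. C6-C5 stands at 71% of its change in bond order, and C3-O4 stands at 73% of its change in bond order. Breaking thus runs ahead of forming, whereas the forecaster had judged the two to be closely matched. C3-O4 and C6-C5 are about equally far along at the transition state. Along the path the bonds change in one stage. On average the four forming and breaking bonds stand at 48% of their change in bond order at the transition state. On the position of the saddle point between the two ends of the path, the blind forecast that the transition state would be central holds: the transition state is central.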